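At the reactant end of the path the ring is whole, and that is where the reading starts. The step as drawn is `CCOC(=O)[C:9]1=[CH:1][C@H:3](C)[N:2]=[N:4][CH2:6]1>>CCOC(=O)[C:9](/[CH:1]=[CH:3]/C)=[CH2:6].[N:2]#[N:4]`.

The reactant is a six-membered ring made of four carbons and two nitrogens. Walking round it, the atoms run C9, C1, C3, N2, N4, C6 and back to C9. C9 carries the ester group and has a double bond to C1. C3 carries the methyl group and a hydrogen, and it is the stereocentre of the ring. N2 and N4 are joined by a double bond. C6 is a methylene that links N4 to C9.

As drawn, from left to right, this step is a retro-Diels-Alder loss of dinitrogen from a 3,6-dihydropyridazine to a diene.

Reading across the arrow, C3-N2 breaks and C6-N4 breaks. These two bonds stand on either side of the nitrogen pair, and the carbons at their outer ends differ as drawn: C3 has the methyl group, C6 has two hydrogens. N2 and N4 leave as a separate molecule, triple-bonded to each other. In the carbon chain that stays behind, C3-C1 rises to a double bond, C9-C6 rises to a double bond, and C1-C9 drops to a single bond. The ring is gone, the stereocentre at C3 is gone, and C6 ends up as a terminal methylene on C9, the carbon that still holds the ester group.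

That leaves several things open. Where on the path does the transition state lie? How high is it? What do the two breaking bonds look like at that point? Do the bonds change in one stage or in more than one?

Energies and bond orders come in from here on. Barriers are counted from the minimum at the reactant end of the path; unless something else is named they are given in electronic energy, in the gas phase, at B3LYP-D3(BJ)/def2-SVP. The bond orders are of Wiberg's kind, in the IAO basis.

The place to look is the pair of bonds to the nitrogens, C3-N2 and C6-N4, near the start of the stretch where things change. 1% into the stretch of the path in which the bonds change, the electronic energy at B3LYP-D3(BJ)/def2-SVP in the gas phase stands at 2.3 kcal/mol above the minimum at the reactant end of the path; C3-N2 is 1.60 Å long (bond order 0.85), C6-N4 is 1.54 Å long (0.91).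

Now for the top of the climb, and where it stands on the path. The transition state lies at 28% of the stretch of the path in which the bonds change, and judged by how far the bond changes have come, the transition state is early.

How high is that top? In the calculation the climb comes out as a 7.8 kcal/mol barrier in electronic energy above the minimum at the reactant end of the path at B3LYP-D3(BJ)/def2-SVP in the gas phase. Beside it stands an 11.3 kcal/mol barrier in electronic energy above the minimum at the reactant end of the path at ωB97M-V/def2-TZVP//B3LYP-D3(BJ)/def2-SVP in the gas phase.

Back to the same pair of bonds, now at the top. 28% into the stretch of the path in which the bonds change, the electronic energy at B3LYP-D3(BJ)/def2-SVP in the gas phase stands at 7.8 kcal/mol above the minimum at the reactant end of the path; C3-N2 is 1.92 Å long (bond order 0.52), C6-N4 is 1.72 Å long (0.67).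

Do the changes come in one stage or in more than one? Along the path the bonds change in one stage.

And where along the stretch does each breaking bond stand at the middle of its change? C3-N2 reaches half of its change at 32% of the stretch of the path in which the bonds change, and C6-N4 reaches half of its change at 40% of that stretch.

The next thing to look at lies well past the top, with the nitrogen pair on its way out of the molecule and the same two bonds still to be read. 75% into the stretch of the path in which the bonds change, the electronic energy at B3LYP-D3(BJ)/def2-SVP in the gas phase stands at 12.4 kcal/mol below the minimum at the reactant end of the path; C3-N2 is 2.33 Å long (bond order 0.10), C6-N4 is 2.26 Å long (0.13).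

The point at 75% of that stretch is not the path's end: its energy stands 18.1 kcal/mol above the minimum at the product end of the path. The calculation gives a reaction energy in electronic energy between the minima at the two ends of the path at B3LYP-D3(BJ)/def2-SVP in the gas phase that comes to -30.5 kcal/mol.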